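How far along its path does the saddle point of this step lie, and where does that stand among the steps of its kind?

Let us begin with the groups around the reacting atoms, as the drawing gives them: `C/[N:7]=[C:5](\c1ccc(Cl)cc1)[N:4]=[N+:9]=[N-:3]>>C[n:7]1[c:5](-c2ccc(Cl)cc2)[n:4][n:9][n:3]1`. N7 carries a methyl group. Its neighbour C5 carries a para-chlorophenyl group, a benzene ring with the chlorine opposite the point of attachment. C5 is also bonded to N4, and N4 is where the azide chain begins. The three nitrogens of that chain, N4, N9 and N3, carry no further groups: N4 has C5 as its one outside neighbour, N9 stands in the middle with a formal positive charge, and N3 stands at the open end with a formal negative charge.

The step drawn here, read from left to right, is an azide-tetrazole ring closure.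

Now walk along the reactant as drawn. It is one open-chain molecule, with the methyl group on N7, a double bond N7-C5, a single bond C5-N4, and then the azide chain running out to N3. The two ends of the reacting stretch are N7 and N3, and these are the atoms that meet. N7-N3 forms, and it is the one new bond of the step. Nothing breaks: every atom keeps the neighbours it had, and N7 and N3 each take on one more.

That new bond closes the chain on itself, so the product is a single molecule again, with no atom lost and none taken up. It is a tetrazole, a five-membered ring of one carbon and four nitrogens, with the methyl group on a ring nitrogen and the para-chlorophenyl group on the ring carbon. The formal charges of the azide chain are gone from the product as drawn. Write the ring with localised bonds and the rest of the change can be read off: N7-C5 and N4-N9 each drop to a single bond, and C5-N4 gains double-bond character. The methyl group stays on N7 and the para-chlorophenyl group stays on C5 throughout.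

Counted from the minimum at the reactant end of the path, the energies are electronic, at B3LYP-D3(BJ)/def2-SVP in the gas phase; how far a bond has come is measured by the share made of its change in Wiberg bond order from end to end of the path. The barrier comes to 13.0 kcal/mol, the reaction energy to -17.9 kcal/mol. The saddle point has N7-N3 at 2.19 Å (bond order 0.32). The 382 steps of its class, computed alike, have a median of 36% for how far the forming bond has come at the saddle point, and eight of ten lie between 23% and 39%; here it is 23%: this step lies at the lower edge of that span, within a point of its end. Halved at the median of their reaction energies, +0.9 kcal/mol, these steps show a median of 25% at the saddle points of the half with the lower reaction energies and of 38% in the other half: in this class the bonds have come less far at the saddle points of the steps with the lower reaction energies; this step is of the half with the lower reaction energies. Three classes computed alike, in the order of their median reaction energies, each with that median and with the median of how far the bonds have come at its saddle points: 158 steps of the kind a 1,3-dipolar cycloaddition of an azimine to an alkyne: -51.5 kcal/mol, 30%; 415 steps of the kind a 1,3-dipolar cycloaddition of a nitrone to an alkene: -20.9 kcal/mol, 39%; this step's own class, 382 steps: +0.9 kcal/mol, 36%. On a next step of this step's class allow for 13 points to either side of the class's median: eight of ten or more of its steps lie within that; less far the lower that next step's reaction energy. At the more reliable ωB97M-V/def2-TZVP the median reaction energy for this step's class would be about -5 kcal/mol in place of +0.9 kcal/mol, so over half of the steps counted for it are downhill, not uphill.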